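The bonds to be made and broken are read from the reaction as drawn, `O=[C:2]=[CH2:1].CS[C:5]#[C:3]C>>CS[C:5]1=[C:3](C)[CH2:1][C:2]1=O`. The step drawn here, read from left to right, is a [2+2] cycloaddition of a ketene with an alkyne to a cyclobutenone. C1-C3 and C2-C5 are the bonds to be made, and no pair of atoms loses its connection outright. The left side holds two molecules: the ketene, with C1 as its methylene end and C2 as its central carbon, and the alkyne, whose triple bond runs between C3 and C5. The right side holds one molecule, the cyclobutenone. C1-C3 forms between the methylene end of the ketene and the alkyne carbon that bears the methyl group. C2-C5 forms between the central ketene carbon and the alkyne carbon that bears the methylthio group. C1-C2 drops to a single bond, and C5-C3, triple in the alkyne, is the double bond of the product. The ring of the product has four atoms. Each reaction energy is the difference between the separate, relaxed molecules of the two sides: what the product side has, less what the reactant side has; the class is one in which two molecules become one; the geometries, the harmonic frequencies and the energies all come from one level, B3LYP-D3(BJ)/def2-SVP in the gas phase. The electronic reaction energy of this step, -45.1 kcal/mol, becomes -40.1 kcal/mol with zero-point energy: the correction amounts to +5.0 kcal/mol. Joining two molecules into one turns part of their free motion into vibrations; each vibration holds zero-point energy even at absolute zero, and the product side carries more of that energy. Whatever the class, over 22,029 computed steps in which two molecules become one, the largest with 28 non-hydrogen atoms, +4.5 kcal/mol is the median correction, and from +3.4 kcal/mol to +5.6 kcal/mol lie four in five; where no class is known, add 4.5 kcal/mol to the electronic reaction energy and keep a margin of 1.1 kcal/mol. That margin comes from the classes counted, most of them cycloadditions, and holds less often outside them. In this class by itself 76 steps are counted: a median correction of +4.0 kcal/mol, with four in five from +3.5 kcal/mol to +5.2 kcal/mol; this step lies inside that range. For a further step of the class: add 4.0 kcal/mol to its electronic reaction energy to obtain the one with zero-point energy; margin 1.2 kcal/mol (how far that range reaches from its median); both margins are on the correction between the two kinds of energy, neither on the level's own error. For this step the count of molecules alone leads to -40.6 kcal/mol, the calculation to -40.1 kcal/mol: a gap of 0.5 kcal/mol, inside the count's margin of 1.1 kcal/mol. The class's rule on this step: -45.1 kcal/mol plus 4.0 kcal/mol gives -41.1 kcal/mol, 1.0 kcal/mol from the computed -40.1 kcal/mol, inside the class's margin of 1.2 kcal/mol; on this step the rule by the count of molecules is the closer of the two.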